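`C/[CH:7]=[CH:2]\[CH2:5][O:4]/[CH:1]=[CH:9]/C(F)(F)F`

Which bonds have to be made and broken here? C9-C7 has to be made and O4-C5 has to be broken, and you can read both off the reaction as drawn: `C/[CH:7]=[CH:2]\[CH2:5][O:4]/[CH:1]=[CH:9]/C(F)(F)F>>C[C@@H:7]([CH:2]=[CH2:5])[C@@H:9](C(F)(F)F)[CH:1]=[O:4]`. The step drawn here, read from left to right, is a Claisen-type [3,3]-sigmatropic rearrangement of an allyl vinyl or allyl aryl ether, sulfide or amine.

What are you looking at on the left? The reactant is an open-chain ether with O4 as its one oxygen. On one side of O4 stands the methylene carbon C5, joined to C2, and C2 carries a double bond to C7. C7 bears a methyl group and one hydrogen, and the methyl group and C5 stand cis across that double bond. On the other side of O4 stands C1, which carries one hydrogen and a double bond to C9. C9 bears the trifluoromethyl group and one hydrogen, and that group stands trans to O4 across the double bond. C7 and C9 are the two atoms that have to meet.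

How do the other bonds answer to that? Go along the reacting atoms: C1-O4 rises to a double bond, C5-C2 rises to a double bond, C9-C1 drops to a single bond, and C2-C7 drops to a single bond. One bond forms, one breaks, and four change order. At the saddle point the reacting atoms form a ring of six atoms, in a boat shape.

And what is new on the right? The new C9-C7 bond joins two stereocentres, each drawn with its configuration. C9 now bears the trifluoromethyl group and an aldehyde group, made up of C1 and O4. C7 now bears the methyl group and a vinyl group, made up of C2 and C5.

Electronic energies in the gas phase, barriers from the reactant at its lowest located minimum; both levels on geometries from B3LYP-D3(BJ)/def2-SVP. From B3LYP/def2-SVP to B3LYP-D3(BJ)/def2-SVP this step's barrier goes from 34.3 kcal/mol to 31.1 kcal/mol: by -3.2 kcal/mol. Eight of ten of the 2,091 steps of its class computed alike show a move between -5.2 kcal/mol and -1.6 kcal/mol, with a median of -3.3 kcal/mol: this step lies inside that span. In eight of ten or more of these steps the class's median, added to the barrier at B3LYP/def2-SVP, gave the barrier at B3LYP-D3(BJ)/def2-SVP to within 1.9 kcal/mol: on a next step of the class computed alike allow for that much. Held against this step: the sum, 31.0 kcal/mol, lies 0.1 kcal/mol from the barrier at B3LYP-D3(BJ)/def2-SVP, 31.1 kcal/mol: inside the allowance.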